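`C/[N:5]=[C:6](\[O:3]C)[C:2](C)=[C:7]=[O:8]`

How high is the barrier when O3 moves from C6 to C7 in `C/[N:5]=[C:6](\[O:3]C)[C:2](C)=[C:7]=[O:8]`, and what does the transition state look like?

The forecaster pictured O3 travelling from C6 by way of C2 to C7 over a short span. Let us begin there too, with the drawing in front of us and one atom at a time.

The step drawn here, read from left to right, is a 1,3-shift that turns an imidoylketene into an oxoketenimine. In the reactant O3 carries a methyl group and sits on C6. C6 is also double-bonded to N5 and single-bonded to C2. N5 and C2 each bear a methyl group. C2 is double-bonded to C7, and C7 is double-bonded to O8. In the product, `C[N:5]=[C:6]=[C:2](C)[C:7](=[O:8])[O:3]C`, O3 sits on C7 next to O8, and these atoms make up an ester group. N5, C6 and C2 now stand in a cumulated row. One bond forms and one breaks: O3-C7 forms and O3-C6 breaks. Along the chain, C6-C2 rises to a double bond and C2-C7 drops to a single bond.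

Now follow the reasoning from these structures. The forecaster reasoned that O3 would use an in-plane lone pair to attack C7. It thought the departing bond to C6 would lie in that same plane, and it expected the out-of-plane pi system merely to shift. The forecaster argued that the orbitals changing roles would be orthogonal, and it concluded that no troublesome closed loop would form. The barrier should therefore lie below that of a conventional sigmatropic process. The forecaster weighed the imidate that would be lost against the ester group that would be gained. It judged the ketenimine that would form to be on a par with the ketene that would be consumed. That balance should place the transition state close to the middle of the path. The two carbon-oxygen distances should come out nearly equal. The forecaster expected the breaking bond to be a little shorter than the forming one, because O3 would have to pivot across a short gap between C6 and C7.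

Now we can turn to the calculation, and we take the geometry first. The optimised saddle point has a single imaginary frequency of 384i cm-1. The path runs in one stage.

Take the breaking bond next: the calculation has O3-C6 measuring 1.39 Å at the reactant end of the path and O3-C6 measuring 1.74 Å at the transition state. The forecast of 1.82 Å for O3-C6 came out 0.08 Å too long, which counts as a hit.

For the new bond, the optimised structures have O3-C7 measuring 1.35 Å at the product end of the path and O3-C7 measuring 1.67 Å at the transition state. The forecast of 1.90 Å for O3-C7 came out 0.23 Å too long. Setting the two distances side by side, O3-C6 at the transition state, 1.74 Å, is longer than O3-C7, 1.67 Å. The forecast that the breaking bond would be a little shorter than the forming one does not hold.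

Lengths are one measure, and bond orders give us a second one. By bond order is meant the Wiberg bond order in the IAO basis, by charge the IAO charge, at B3LYP-D3(BJ)/def2-SVP. Around O3 the calculation has an O3-C7 bond order of 0.55 at the transition state and an O3-C6 bond order of 0.51. Along the chain stand an N5-C6 bond order of 2.01, a C6-C2 bond order of 1.23 and a C2-C7 bond order of 1.33. Out at the carbonyl end comes a C7-O8 bond order of 1.86.

How far have the two key bonds come on that scale? O3-C7 stands at 51% of its change in bond order, and O3-C6 stands at 48% of its change in bond order. On average the two forming and breaking bonds stand at 50% of their change in bond order. The same structure has a synchronicity of 0.97 at the transition state. The blind forecast that the transition state would be central holds: the transition state is central.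

That leaves your first question, the height of the climb. Energies are given in electronic energy at ωB97M-V/def2-TZVP//B3LYP-D3(BJ)/def2-SVP in the gas phase, unless something else is named, and a barrier is counted from the minimum at the reactant end of the path. The two ends of the path are separated by a -11.7 kcal/mol reaction energy in electronic energy between the minima at the two ends of the path at ωB97M-V/def2-TZVP//B3LYP-D3(BJ)/def2-SVP in the gas phase. Keeping the structures of the saddle point and of the minima on both sides as B3LYP-D3(BJ)/def2-SVP gave them, the barrier in electronic energy above the minimum at the reactant end of the path in the gas phase is 19.4 kcal/mol at B3LYP-D3(BJ)/def2-SVP, 18.7 kcal/mol at B3LYP-D3(BJ)/6-31G(d), 19.4 kcal/mol at B3LYP-D3(BJ)/def2-TZVP, 24.6 kcal/mol at M06-2X/6-311+G(d,p) and 22.1 kcal/mol at ωB97M-V/def2-TZVP. The blind forecast of 27.0 kcal/mol for the barrier in electronic energy above the minimum at the reactant end of the path at ωB97M-V/def2-TZVP//B3LYP-D3(BJ)/def2-SVP in the gas phase came out 4.9 kcal/mol too high.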